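Student: Which bonds change when this ring gives up dihydrogen, and how high is the barrier of the step?

Tutor: Begin with the drawing, and with what sits on and next to the reacting atoms: `C[Si](C)(C)C[C@H:9]1O[CH2:3][CH:8]=[CH:5]1>>C[Si](C)(C)C[c:9]1o[cH:3][cH:8][cH:5]1.[H][H]`. The step drawn here, read from left to right, is a loss of dihydrogen from a five-membered ring (a 1,4-elimination across the ring).

The reactant, `C[Si](C)(C)C[C@@H:9]1[CH:5]=[CH:8][CH2:3]O1`, holds a five-membered ring of one oxygen and four carbons, a dihydrofuran with one carbon-carbon double bond. Going round the ring from the oxygen, you meet C9, C5, C8 and C3. C9 and C3 are therefore the two ring carbons bonded to the oxygen, and they are also linked through C5 and C8 on the other side of the ring.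

Now take the substituents. C9 is a stereocentre as drawn. It bears H9 and a methylene group, and that methylene group carries a silicon atom with three methyl groups. C3 bears H3 and a second hydrogen, and it has no other substituent. C5 and C8 are joined by the double bond and bear one hydrogen each.

Next come the bonds to hydrogen. H9-C9 breaks and C3-H3 breaks, and H9-H3 forms, which gives dihydrogen, `[H][H]`. The second hydrogen on C3 stays in place, as do the hydrogens on C5 and C8. The oxygen keeps both of its ring bonds, and the methylene group and its silicon atom are unchanged.

The ring that remains is a furan, `C[Si](C)(C)C[c:9]1[cH:5][cH:8][cH:3]o1`: C9-C5 rises to a double bond, C8-C3 rises to a double bond, and C5-C8 drops to a single bond. C9 now bears the methylene group and no hydrogen, and its stereocentre is gone.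

Counted from the reactant at its lowest located minimum; in this class one molecule passes through the saddle point; all at B3LYP-D3(BJ)/def2-SVP in the gas phase, the geometries and harmonic frequencies too. The energy that vibrations keep at absolute zero, the zero-point energy, differs between starting point and saddle point: that difference is added. 48.5 kcal/mol in electronic energy, 43.8 kcal/mol with zero-point energy: a correction of -4.7 kcal/mol. Four in five of 159 counted reactions of the class show a correction from -5.1 kcal/mol to -4.5 kcal/mol, median -4.6 kcal/mol. Among these reactions a correction of -4.6 kcal/mol brought the electronic barrier to the one with zero-point energy, within a margin of 0.5 kcal/mol, in at least four cases in five. For this reaction the median correction gives 43.9 kcal/mol, the computed barrier 43.8 kcal/mol: a gap of 0.1 kcal/mol, inside the margin.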